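A: The forecaster had the drawn structures, the bonds that change, the level, the medium and the question. It had no figure from the calculation: no energy, no distance and no bond order.

B: Then show me what it had in front of it.

A: Here is the step as drawn: `CC[C:6](=[O:9])/[C:2](C(=O)C(F)(F)F)=[C:3](/C)[O:8][SiH3:5]>>CC/[C:6]([O:9][SiH3:5])=[C:2](\C(=O)C(F)(F)F)[C:3](C)=[O:8]`

B: Read it off for me. Where does the silicon start?

A: In the reactant, Si5 sits on O8, and O8 is bonded to C3. C3 carries a methyl group and a double bond to C2. C2 also bears the trifluoroacetyl group and is joined by a single bond to C6, the carbonyl carbon of the propanoyl group, whose oxygen is O9. In the product, Si5 sits on O9, C6 carries the ethyl group and a double bond to C2, and C3 carries the methyl group and a carbonyl oxygen, O8.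

As drawn, from left to right, this step is a 1,5-shift of a silyl group between the two oxygens of a silyl enol ether of a 1,3-dicarbonyl compound.

B: What changes, bond by bond?

A: O9-Si5 forms and O8-Si5 breaks. C6-C2 rises to a double bond, while C2-C3 drops to a single bond. O9-C6 drops to a single bond, and C3-O8 rises to a double bond.

B: What did the forecaster build on that?

A: The forecaster pictured O8, C3, C2, C6, O9 and Si5 as a prearranged cyclic array. It reasoned that silicon would become pentacoordinate with both oxygens in apical-like positions. The forecaster argued that the two isomers differed only in a methyl or an ethyl group on the enol ether carbon, so the step should be nearly thermoneutral. The forecaster concluded that the transition state should be central.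

B: And the two silicon-oxygen distances?

A: It expected both bonds to be stretched beyond a normal single bond and still clearly bonding. The forecaster expected the breaking bond to O8 to be slightly longer than the forming bond to O9. It reasoned that the ethyl ketone oxygen would be the slightly better donor.

B: What went into its barrier?

A: It judged that a silyl group with only hydrogens on silicon would be small and readily hypervalent. It thought the trifluoroacetyl group would make the oxygens less basic and slightly raise the barrier. The forecaster judged both points to bear on the barrier.

B: Now the calculation. What kind of stationary point connects the two ends?

A: The saddle point carries a single imaginary frequency of 246i cm-1. Of the stretching of the two forming and breaking bonds in the imaginary mode, O9-Si5 makes up 50%.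

B: Take the breaking bond.

A: The reactant has an O8-Si5 distance of 1.75 Å at the reactant end of the path, and the optimised saddle structure has an O8-Si5 distance of 1.90 Å at the transition state. The forecast of 2.02 Å for O8-Si5 is 0.12 Å longer than the calculated value and counts as a hit.

B: The forming bond?

A: In the computed structure it comes out with an O9-Si5 distance of 1.90 Å. The forecast of 1.98 Å for O9-Si5 is 0.08 Å longer than the calculated value and counts as a hit. The other side of the path has an O9-Si5 distance of 1.75 Å at the product end of the path.

B: How far have the bonds come at the saddle point?

A: The bond orders are of Wiberg's kind, in the IAO basis and the charges are IAO charges, at B3LYP-D3(BJ)/def2-SVP. The silicon bonds stand at a bond order of 0.45 for O9-Si5 at the transition state and a bond order of 0.47 for O8-Si5. The carbon backbone shows a bond order of 1.26 for C6-C2 and a bond order of 1.25 for C2-C3. The carbon-oxygen bonds show a bond order of 1.45 for C3-O8 and a bond order of 1.45 for O9-C6. O9-Si5 stands at 57% of its change in bond order, and O8-Si5 stands at 39% of its change in bond order. On average the two forming and breaking bonds stand at 48% of their change in bond order, with a synchronicity of 0.81 at the transition state. The blind forecast that the transition state would be central holds: the transition state is central.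

B: What do the oxygens carry along the way?

A: The migrating group leaves a charge of -0.49 e on O8 at the reactant end of the path, and the saddle structure has a charge of -0.44 e on O8 at the transition state. The receiving oxygen goes from a charge of -0.43 e on O9 at the reactant end of the path to a charge of -0.44 e on O9 at the transition state.

B: Now the energies. How do the two ends compare?

A: Energies are given in free energy (harmonic, 1 atm) at ωB97M-V/def2-TZVP//B3LYP-D3(BJ)/def2-SVP in the gas phase, unless something else is named, and a barrier is counted from the minimum at the reactant end of the path. Across the step the calculation has a reaction energy in free energy (harmonic, 1 atm) between the minima at the two ends of the path at ωB97M-V/def2-TZVP//B3LYP-D3(BJ)/def2-SVP in the gas phase that comes to -0.8 kcal/mol.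

B: What does a continuum medium do to the height?

A: Going from the gas phase to the SMD (solvation model based on density) continuum model of acetonitrile at B3LYP-D3(BJ)/def2-SVP, in electronic energy, moves the barrier, counted from the reactant at its lowest located minimum, by 0.8 kcal/mol, which counts as about the same. Going from the gas phase to the SMD (solvation model based on density) continuum model of toluene at B3LYP-D3(BJ)/def2-SVP, in electronic energy, moves the barrier, counted from the reactant at its lowest located minimum, by 0.3 kcal/mol, which counts as about the same.

B: And the height itself, level by level?

A: On the geometries optimised at B3LYP-D3(BJ)/def2-SVP, the saddle point's and those of the minima on both sides, the barrier in free energy (harmonic, 1 atm) above the minimum at the reactant end of the path in the gas phase comes to 3.9 kcal/mol at B3LYP-D3(BJ)/def2-SVP, 3.5 kcal/mol at B3LYP-D3(BJ)/6-31G(d), 5.4 kcal/mol at M06-2X/6-311+G(d,p), 4.0 kcal/mol at M06-2X/6-31G(d) and 4.3 kcal/mol at ωB97M-V/def2-TZVP. The blind forecast of 15.0 kcal/mol for the barrier in free energy (harmonic, 1 atm) above the minimum at the reactant end of the path at ωB97M-V/def2-TZVP//B3LYP-D3(BJ)/def2-SVP in the gas phase lies 10.7 kcal/mol over the calculated value.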